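`CC(C)(C)[O-:8].COC[C@H]1[CH2:6][O:4]1`

Two bonds carry this reaction: O8-C6 forms and C6-O4 breaks. The partners are the tert-butoxide anion `CC(C)(C)[O-:8]`, whose formal negative charge stands on O8, and the epoxide `COC[C@H]1[CH2:6][O:4]1`, a three-membered ring made of O4, the methylene carbon C6 and a stereogenic carbon that bears a methoxymethyl group. In the product `COC[C@@H]([CH2:6][O:8]C(C)(C)C)[O-:4]` the ring is open. C6 is now bonded to O8 as part of a tert-butyl ether, and the formal negative charge has moved to O4, which remains attached to the stereogenic carbon as an alkoxide. The drawn structures show that the anion attaches at the unsubstituted ring carbon and that no bond to the stereogenic carbon changes.

The structures leave several matters open. How many stages does the path have? Where on it does the transition state lie? How high is the barrier, and what do the lengths and bond orders of the two changing bonds look like at the points that the calculation followed?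

Two conventions are needed before any figure is quoted. On the bonding measure, by bond order is meant the Wiberg bond order in the IAO basis. On energies, what follows is electronic energy at B3LYP-D3(BJ)/ma-def2-SVP (with p functions on hydrogen) in a conductor-like polarizable continuum model of methanol wherever nothing else is named, with each barrier counted from the complex of the two partners; the geometries were optimised in that medium too.

As to the shape of the path, the path has a single stage. The reactant end of the stretch is the place to look at the distance between the alkoxide oxygen and the ring methylene carbon, and at the state of the ring bond that is to open: at 2% of the stretch of the path in which the bonds change the electronic energy at B3LYP-D3(BJ)/ma-def2-SVP (with p functions on hydrogen) in a conductor-like polarizable continuum model of methanol is 6.2 kcal/mol above the complex of the two partners, with O8-C6 at 2.58 Å (bond order 0.05), C6-O4 at 1.46 Å (0.88).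

The same two quantities are the ones to inspect at the top of the profile, where the incoming oxygen and the departing oxygen both hold a share of C6. In the computed path, at 42% of that stretch the energy is 13.3 kcal/mol, with O8-C6 at 2.18 Å (bond order 0.27), C6-O4 at 1.77 Å (0.59). This point is the saddle point itself, and judged by how far the bond changes have come, the transition state is early.

What can be said about the progress of each bond individually is limited to two markers. For the ring bond, C6-O4 is half changed at 49% of the stretch of the path in which the bonds change. For the new ether bond, O8-C6 is half changed at 58% of that stretch.

There remains the height of the barrier and its dependence on the method. The path's own level yields a barrier in electronic energy above the complex of the two partners at B3LYP-D3(BJ)/ma-def2-SVP (with p functions on hydrogen) in a conductor-like polarizable continuum model of methanol that comes to 13.3 kcal/mol. A single-point evaluation on the same geometries returns a barrier in electronic energy above the complex of the two partners at ωB97M-V/def2-TZVP//B3LYP-D3(BJ)/ma-def2-SVP (with p functions on hydrogen) in a conductor-like polarizable continuum model of methanol that comes to 15.3 kcal/mol.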